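Question: how high is the barrier of this step, and how far does that number differ from level to level for one saddle point?

The bonds change in a ring of five reacting atoms at the saddle point of the step `COC(=O)C[N+:7](=[CH2:5])[O-:3].Fc1cc(F)cc([C:8]#[N:4])c1>>COC(=O)C[N:7]1[CH2:5][N:4]=[C:8](c2cc(F)cc(F)c2)[O:3]1`.

As drawn, from left to right, this step is a 1,3-dipolar cycloaddition of a nitrone to a cyano group.

Reading the structures, `[CH2:5]=[N+:7]([O-:3])CC(=O)OC` has N7 bonded to O3 and doubly bonded to C5, with a positive formal charge on N7 and a negative one on O3. The other molecule, `[N:4]#[C:8]c1cc(F)cc(F)c1`, carries a triple bond between C8 and N4, and C8 stands on the benzene ring that bears two fluorine atoms. Two new bonds close the product ring: C5-N4 forms and O3-C8 forms. C5-N7 drops to a single bond. N4-C8, drawn triple in the nitrile, is drawn double in `COC(=O)C[N:7]1[CH2:5][N:4]=[C:8](c2cc(F)cc(F)c2)[O:3]1`, whose ring holds O3, N7, C5, N4 and C8.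

The saddle point and the minima on both sides were optimised at B3LYP-D3(BJ)/def2-SVP, and PBE0-D3(BJ)/def2-SVP and ωB97M-V/def2-TZVP are single points on those geometries. What does going from the geometry's own level to each of these do to the barrier? How high is the barrier at each level? And what reaction energy does each level give?

Energies are given in electronic energy at B3LYP-D3(BJ)/def2-SVP in the gas phase and a barrier is counted from the separated molecules, unless something else is named.

Take the shifts in turn. Set against B3LYP-D3(BJ)/def2-SVP, PBE0-D3(BJ)/def2-SVP//B3LYP-D3(BJ)/def2-SVP lowers the barrier, counted from the separated molecules, by 1.2 kcal/mol; both barriers are in electronic energy in the gas phase. Now the second single-point level. Set against B3LYP-D3(BJ)/def2-SVP, ωB97M-V/def2-TZVP//B3LYP-D3(BJ)/def2-SVP raises the barrier, counted from the separated molecules, by 4.4 kcal/mol; both barriers are in electronic energy in the gas phase.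

The barriers themselves come next. One set of structures, the saddle point and the minima on both sides as optimised at B3LYP-D3(BJ)/def2-SVP, gives a barrier in electronic energy above the separated molecules in the gas phase of 4.5 kcal/mol at B3LYP-D3(BJ)/def2-SVP, 3.3 kcal/mol at PBE0-D3(BJ)/def2-SVP and 8.9 kcal/mol at ωB97M-V/def2-TZVP.

Closing the ring also has its energy, from the two molecules on the left to the product on the right. For this change the calculation has a reaction energy that comes to -33.9 kcal/mol in electronic energy between the separate, relaxed molecules of the two sides at B3LYP-D3(BJ)/def2-SVP in the gas phase. Next comes a reaction energy that comes to -41.4 kcal/mol in electronic energy between the separate, relaxed molecules of the two sides at PBE0-D3(BJ)/def2-SVP//B3LYP-D3(BJ)/def2-SVP in the gas phase. Then there is a reaction energy that comes to -33.9 kcal/mol in electronic energy between the separate, relaxed molecules of the two sides at ωB97M-V/def2-TZVP//B3LYP-D3(BJ)/def2-SVP in the gas phase.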